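The problem as set: for `C1[C@H]2N[C@H:6]2[CH2:7][O:1]1>>C([C@H]1N[CH2:6]1)[O+:1]=[CH-:7]`, at B3LYP-D3(BJ)/def2-SVP in gas phase, what is the barrier, as electronic energy counted from the minimum at the reactant end of the path? And how long is each forming or breaking bond at the transition state?

I read the structures. C7 sits between O1 and C6 and carries H7. C7-C6 breaks, which opens the oxygen ring. C7-H7 breaks and C6-H7 forms, so the hydrogen moves to the neighbouring carbon. C7 is left bonded only to O1 and its remaining hydrogen. C6, C7 and H7 make a ring of three atoms at the saddle point. That settles which bonds and which ends.

Now the size of the climb. From the structures, the forecaster expected help from opening the bicycle and from the oxygen lone pair feeding the emerging carbene carbon. Against that it set a very high-energy product and a full carbon-carbon bond to be given up in one step with the shift. It therefore expected a large barrier, above usual pericyclic values but below a plain homolysis. It also expected a late transition state, with the hydrogen near midway but leaning toward its new carbon.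

At this level, the blind forecast of 65.0 kcal/mol for the barrier in electronic energy above the minimum at the reactant end of the path came out 19.3 kcal/mol too low.

On the new bond to hydrogen: the blind forecast of 1.30 Å for C6-H7 at the transition state came out 0.02 Å too short, which counts as a hit. On the old one: the forecast of 1.35 Å for C7-H7 came out 0.07 Å too long, which counts as a hit. I also note that this level gives a C7-C6 distance of 2.19 Å.

To sum up, the barrier is 84.3 kcal/mol in electronic energy, counted from the reactant, at B3LYP-D3(BJ)/def2-SVP in the gas phase. At the saddle point C6-H7 is 1.32 Å, C7-H7 is 1.28 Å and C7-C6 is 2.19 Å.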